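Notes to self on one saddle point, read from the drawings. On the left stands the alkyne `N#C[C:2]#[CH:7]`: C2 carries the cyano group, and C7, its neighbour across the triple bond, is the terminal carbon with its own hydrogen. Its partner is the sulfenic acid `C[S:3][OH:9]`: S3 carries a methyl group and O9, and O9 carries H9. The whole step as drawn is `N#C[C:2]#[CH:7].C[S:3][OH:9]>>C[S@@:3](/[CH:7]=[CH:2]/C#N)=[O:9]`. The step drawn here, read from left to right, is a syn addition of a sulfenic acid to an alkyne over five centres, giving the vinyl sulfoxide.

Reading the two sides against each other, two bonds form and one breaks: C7-S3 forms, C2-H9 forms, O9-H9 breaks. C2-C7 is drawn triple on the left and double on the right, and S3-O9 is drawn single on the left and double on the right. In the product, C7 holds the sulfur and C2 holds the former H9 beside the cyano group, while the methyl group stays on S3.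

The saddle point and the minima on both sides were optimised at B3LYP-D3(BJ)/def2-SVP, and every other level here is a single point on those geometries. Open questions for later me: how high is the barrier where the geometry was found, what does each other level give for the same structures, and how far does each value stand from the first? Here the level is B3LYP-D3(BJ)/def2-SVP in the gas phase, energies are told in electronic energy and a barrier is measured from the separated molecules, save where something else is named.

The calculation puts the saddle point at a 4.6 kcal/mol barrier in electronic energy above the separated molecules at B3LYP-D3(BJ)/def2-SVP in the gas phase. Taking the dispersion term off leaves a 9.4 kcal/mol barrier in electronic energy above the separated molecules at B3LYP/def2-SVP//B3LYP-D3(BJ)/def2-SVP in the gas phase. The next single point gives a 5.5 kcal/mol barrier in electronic energy above the separated molecules at B3LYP-D3(BJ)/def2-TZVP//B3LYP-D3(BJ)/def2-SVP in the gas phase. Moving on to another functional, the entry is an 8.4 kcal/mol barrier in electronic energy above the separated molecules at ωB97X-D/def2-SVP//B3LYP-D3(BJ)/def2-SVP in the gas phase. Its partner entry is an 8.6 kcal/mol barrier in electronic energy above the separated molecules at ωB97X-D/def2-TZVP//B3LYP-D3(BJ)/def2-SVP in the gas phase. The last functional on my sheet of notes brings an 8.6 kcal/mol barrier in electronic energy above the separated molecules at ωB97M-V/def2-TZVP//B3LYP-D3(BJ)/def2-SVP in the gas phase.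

Now the two ends of the step, as separate molecules, in the same order. The series opens with a reaction energy of -26.3 kcal/mol in electronic energy between the separate, relaxed molecules of the two sides at B3LYP-D3(BJ)/def2-SVP in the gas phase. Then comes a reaction energy of -21.3 kcal/mol in electronic energy between the separate, relaxed molecules of the two sides at B3LYP/def2-SVP//B3LYP-D3(BJ)/def2-SVP in the gas phase. Third stands a reaction energy of -34.0 kcal/mol in electronic energy between the separate, relaxed molecules of the two sides at B3LYP-D3(BJ)/def2-TZVP//B3LYP-D3(BJ)/def2-SVP in the gas phase. Fourth stands a reaction energy of -26.4 kcal/mol in electronic energy between the separate, relaxed molecules of the two sides at ωB97X-D/def2-SVP//B3LYP-D3(BJ)/def2-SVP in the gas phase. Fifth comes a reaction energy of -35.1 kcal/mol in electronic energy between the separate, relaxed molecules of the two sides at ωB97X-D/def2-TZVP//B3LYP-D3(BJ)/def2-SVP in the gas phase. The series closes on a reaction energy of -33.7 kcal/mol in electronic energy between the separate, relaxed molecules of the two sides at ωB97M-V/def2-TZVP//B3LYP-D3(BJ)/def2-SVP in the gas phase.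

Back to the barrier, and to the last open question: how far does each single point stand from the starting value? The dispersion term has its own entry: at B3LYP-D3(BJ)/def2-SVP, in electronic energy, the D3(BJ) dispersion term lowers the barrier, counted from the separated molecules, by 4.8 kcal/mol. Staying with the same functional, from B3LYP-D3(BJ)/def2-SVP to B3LYP-D3(BJ)/def2-TZVP//B3LYP-D3(BJ)/def2-SVP the barrier, counted from the separated molecules, moves by 0.9 kcal/mol: the two values count as about the same; both barriers are in electronic energy in the gas phase. Turning to the next functional, from B3LYP-D3(BJ)/def2-SVP to ωB97X-D/def2-SVP//B3LYP-D3(BJ)/def2-SVP the barrier, counted from the separated molecules, rises by 3.8 kcal/mol; both barriers are in electronic energy in the gas phase. With its second basis set, from B3LYP-D3(BJ)/def2-SVP to ωB97X-D/def2-TZVP//B3LYP-D3(BJ)/def2-SVP the barrier, counted from the separated molecules, rises by 4.0 kcal/mol; both barriers are in electronic energy in the gas phase. For the final single point, from B3LYP-D3(BJ)/def2-SVP to ωB97M-V/def2-TZVP//B3LYP-D3(BJ)/def2-SVP the barrier, counted from the separated molecules, rises by 4.0 kcal/mol; both barriers are in electronic energy in the gas phase.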